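A: The forecaster thought of one cyclic shift over six atoms the moment it saw `[CH:9]#[C:4][CH2:3][O:8][C:7](=[CH2:6])O[Si](C)(C)C` turn into `C=C=CCC(=O)O[Si](C)(C)C`.

B: Walk me through the atoms as drawn.

A: C7 carries the silyloxy oxygen, O8 and a double bond to the methylene carbon C6. O8 links C7 to the methylene carbon C3, and C3 is bonded to C4, which has a triple bond to the terminal carbon C9.

B: And which bonds must change?

A: C6-C9 forms and O8-C3 breaks. C7-O8 rises to a double bond, C3-C4 rises to a double bond, and C6-C7 drops to a single bond. C4-C9 drops to a double bond. At the transition state the reacting atoms form a ring of six.

B: How did the forecaster get from there to a barrier?

A: It reasoned that the silyloxy group on C7 should make C6 electron rich. It argued that a strong carbonyl double bond would replace a weaker carbon-oxygen single bond, and that this large driving force should lower the barrier.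

B: Anything pulling the other way?

A: The forecaster expected the alkyne partner to cost some energy, since C9 would have to bend out of linearity. It concluded that this cost should hold the barrier up against the driving force.

B: And the lengths at the saddle point?

A: The forecaster expected C6-C9 to be still long at the transition state. It expected O8-C3 to be clearly stretched beyond a normal single bond.

B: Where on the path would the saddle point lie?

A: The forecaster pictured both partial bonds at intermediate values. It reasoned that the driving force would pull the saddle point slightly toward the reactant side, and that this pull would stop short of an early transition state. The forecaster concluded that the transition state would be central.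

B: Then to the calculation. What convention do its energies follow?

A: Barriers are counted from the minimum at the reactant end of the path; unless something else is named they are given in electronic energy, in the gas phase, at ωB97M-V/def2-TZVP//B3LYP-D3(BJ)/def2-SVP.

B: How high is the climb, then?

A: For this shift the calculation gives a barrier in electronic energy above the minimum at the reactant end of the path at ωB97M-V/def2-TZVP//B3LYP-D3(BJ)/def2-SVP in the gas phase that comes to 23.0 kcal/mol. The blind forecast of 24.0 kcal/mol for the barrier in electronic energy above the minimum at the reactant end of the path at ωB97M-V/def2-TZVP//B3LYP-D3(BJ)/def2-SVP in the gas phase came out 1.0 kcal/mol too high, which counts as a hit.

B: And from one end of the path to the other?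

A: The step comes out at a reaction energy of -40.9 kcal/mol in electronic energy between the minima at the two ends of the path at ωB97M-V/def2-TZVP//B3LYP-D3(BJ)/def2-SVP in the gas phase.

B: How many stages does the path have?

A: The path runs in one stage.

B: Now the saddle point itself, starting with the bond that forms.

A: The optimised structure has C6-C9 measuring 2.20 Å at the transition state. The forecast of 2.25 Å for C6-C9 came out 0.05 Å too long, which counts as a hit. The path ends with C6-C9 measuring 1.52 Å at the product end of the path.

B: And the bond that breaks?

A: It starts from O8-C3 measuring 1.43 Å at the reactant end of the path, and the saddle point has O8-C3 measuring 1.65 Å at the transition state. The forecast of 1.95 Å for O8-C3 came out 0.30 Å too long.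

B: How far have the bonds come by bond order?

A: Bond orders are Wiberg bond orders in the IAO basis and charges are IAO charges, at B3LYP-D3(BJ)/def2-SVP. The two bonds that form and break stand at a bond order of 0.33 for C6-C9 at the transition state and a bond order of 0.65 for O8-C3. Around the ring come a bond order of 1.21 for C7-O8 and a bond order of 1.25 for C3-C4. Beside them stand a bond order of 1.47 for C6-C7 and a bond order of 2.48 for C4-C9.

B: And as a share of the whole way?

A: C6-C9 has covered 33% of the way to its product bond order, and O8-C3 has covered 30% of the way to its product bond order. C6-C9 and O8-C3 are about equally far along at the transition state, with a synchronicity of 0.96 at the transition state. The two forming and breaking bonds have made 31% of their change in bond order on average at the transition state.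

B: What does that make of the position of the saddle point?

A: The blind forecast that the transition state would be central does not hold: the transition state is early.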